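`O=[C:5]1[CH2:8][C@:6](C2CCCC2)(C(F)(F)F)[O:3]1`

Take two bonds, C8-C5 and C6-O3, and find them in the reaction as drawn, with its labelled atoms: `O=[C:5]1[CH2:8][C@:6](C2CCCC2)(C(F)(F)F)[O:3]1>>O=[C:5]=[O:3].FC(F)(F)[C:6](C1CCCC1)=[CH2:8]`. As drawn, from left to right, this step is a loss of carbon dioxide from a beta-lactone ([2+2] cycloreversion to an alkene).

C8-C5 and C6-O3 are the two bonds that break. And which bonds have to be made? Between atoms that start apart, none: C8-C6 and O3-C5 are single bonds of the reactant, and each rises to a double bond.

Now look at the reactant, `O=[C:5]1[CH2:8][C@:6](C2CCCC2)(C(F)(F)F)[O:3]1`. What is it? It is one molecule built on a four-membered ring of three carbons and one oxygen. Walk around that ring. C5 is the carbonyl carbon, and its carbonyl oxygen stands outside the ring and carries no label. C5 is bonded to C8 and to O3, so C5 and O3 form the ester link of the lactone. C8 is a methylene carbon with two hydrogens. C6 is bonded to C8 and to O3.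

What sits on C6 beyond the ring atoms? Two groups: a trifluoromethyl group and a cyclopentyl group, attached through one of its ring carbons. With four different neighbours, C6 is a stereocentre. Neither group has a bond among those that change.

How many molecules come out of the step? Two: the carbon dioxide `O=[C:5]=[O:3]` and the alkene `[CH2:8]=[C:6](C1CCCC1)C(F)(F)F`. What is new in them? In the carbon dioxide, C5 bears two double bonds, one to O3 and one to the former carbonyl oxygen. In the alkene, C8 is a methylene end, while C6 bears the trifluoromethyl and cyclopentyl groups and is a stereocentre no longer.

In this class one molecule passes through the saddle point; level, geometries and harmonic frequencies: B3LYP-D3(BJ)/def2-SVP; an ideal gas, 298.15 K, 1 atm; barriers count from the reactant at its lowest located minimum. The Gibbs free energy of activation is the electronic barrier plus the changes in zero-point energy and thermal enthalpy, plus the entropy term, which is minus the temperature times the change in entropy. This reaction's barrier: 39.1 kcal/mol in electronic energy, 35.6 kcal/mol in free energy; the correction is -3.5 kcal/mol. By itself the entropy term is -1.4 kcal/mol: on one molecule's way to the saddle point, translation and nearly all rotation stay as they were. 170 reactions of the class are counted: their median correction is -2.9 kcal/mol, and four of five run from -3.4 kcal/mol to -2.3 kcal/mol; here it lies under that range. Among these reactions a correction of -2.9 kcal/mol brought the electronic barrier to the one in free energy, within a margin of 0.6 kcal/mol, in at least four cases in five. What the median correction gives here, 36.2 kcal/mol, misses the computed 35.6 kcal/mol by 0.6 kcal/mol: inside the margin; the margin is the longer of that range's two sides from the median, so a reaction beyond the end nearer the median can still lie inside it.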